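Let's put the step on the board: `C[C:2]#[N+:8][S-:5].CO[C@@H](C)[CH:3]=[O:7]>>CO[C@@H](C)[C@@H:3]1[C:2](C)=[N:8][S:5][O:7]1`. In the left partner, C2 carries a methyl group and is triply bonded to N8, and S5 stands at the end of the chain on N8, with the formal plus on N8 and the formal minus on S5. In the right partner, C3 is the aldehyde carbon: it holds one hydrogen, the double-bonded O7, and a neighbouring stereocentre that carries a methoxy group and a methyl group. C2-C3 forms and S5-O7 forms, so C2, N8, S5, O7 and C3 end up in one ring. C3-O7 drops to a single bond, and C2-N8 is drawn triple on the left and double on the right.

As drawn, from left to right, this step is a 1,3-dipolar cycloaddition of a nitrile sulfide to a carbonyl group. This way round is computed here as a rival to the other one; whether partners of these two kinds take it in an experiment is not said here.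

What do we mean, then, when we say "the barrier" of this step? From which zero do we count it? How far does the number move when we change the level on fixed geometries? And where does the step lead?

We start by fixing our convention: barriers are counted from the separated molecules; unless something else is named they are given in electronic energy, in the gas phase, at ωB97M-V/def2-TZVP//B3LYP-D3(BJ)/def2-SVP. For our saddle point, the calculation gives a barrier of 15.2 kcal/mol in electronic energy above the separated molecules at ωB97M-V/def2-TZVP//B3LYP-D3(BJ)/def2-SVP in the gas phase.

The two molecules also form a complex, and that gives us a second place to start the count. From there, the same saddle point stands at a barrier of 20.8 kcal/mol in electronic energy above the complex of the two partners at ωB97M-V/def2-TZVP//B3LYP-D3(BJ)/def2-SVP in the gas phase.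

Now let's look at the two zeros at the level of the geometries themselves. Counted from the complex of the two partners the barrier in electronic energy at B3LYP-D3(BJ)/def2-SVP in the gas phase is 8.0 kcal/mol higher than counted from the separated molecules. The depth of the complex is no sharp number here: in a double-zeta basis close partners borrow each other's basis functions, and that lowers both the complex and the transition state by a few kcal/mol against the separated molecules.

Next, we hold the structures still and change only the level. With the saddle point and the minima on both sides kept as optimised at B3LYP-D3(BJ)/def2-SVP, the barrier in electronic energy above the separated molecules in the gas phase comes to 9.5 kcal/mol at B3LYP-D3(BJ)/def2-SVP, 16.4 kcal/mol at M06-2X/6-311+G(d,p), 15.1 kcal/mol at M06-2X/6-31G(d), 17.1 kcal/mol at ωB97X-D/def2-TZVP and 15.2 kcal/mol at ωB97M-V/def2-TZVP.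

Each of three levels can be set directly beside the level of the geometries. Set against B3LYP-D3(BJ)/def2-SVP, M06-2X/6-311+G(d,p)//B3LYP-D3(BJ)/def2-SVP raises the barrier, counted from the separated molecules, by 6.9 kcal/mol, both in electronic energy in the gas phase. Set against B3LYP-D3(BJ)/def2-SVP, M06-2X/6-31G(d)//B3LYP-D3(BJ)/def2-SVP raises the barrier, counted from the separated molecules, by 5.6 kcal/mol, both in electronic energy in the gas phase. Set against B3LYP-D3(BJ)/def2-SVP, ωB97X-D/def2-TZVP//B3LYP-D3(BJ)/def2-SVP raises the barrier, counted from the separated molecules, by 7.6 kcal/mol, both in electronic energy in the gas phase.

Two solvents remain on our board, each treated with two continuum models. Going from the gas phase to a conductor-like polarizable continuum model of acetonitrile at B3LYP-D3(BJ)/def2-SVP, in electronic energy, raises the barrier, counted from the separated molecules, by 5.6 kcal/mol, and going from the gas phase to the SMD (solvation model based on density) continuum model of acetonitrile at B3LYP-D3(BJ)/def2-SVP, in electronic energy, raises the barrier, counted from the separated molecules, by 6.2 kcal/mol. Next, going from the gas phase to a conductor-like polarizable continuum model of toluene at B3LYP-D3(BJ)/def2-SVP, in electronic energy, raises the barrier, counted from the separated molecules, by 2.9 kcal/mol, and going from the gas phase to the SMD (solvation model based on density) continuum model of toluene at B3LYP-D3(BJ)/def2-SVP, in electronic energy, raises the barrier, counted from the separated molecules, by 4.0 kcal/mol.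

That leaves the far end of the path, the ring compound `CO[C@@H](C)[C@H]1OSN=C1C`. The step has a reaction energy in electronic energy between the minima at the two ends of the path at B3LYP-D3(BJ)/def2-SVP in the gas phase that comes to -10.2 kcal/mol. It also has a reaction energy in electronic energy between the minima at the two ends of the path at ωB97M-V/def2-TZVP//B3LYP-D3(BJ)/def2-SVP in the gas phase that comes to -21.8 kcal/mol.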